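`c1ccc([N-:4][N+:2]#[CH:9])cc1.CS(=O)(=O)[C:1](C)=[CH2:7]`

Five atoms make up the ring in which the bonds change: C9, N2 and N4 from one partner, C1 and C7 from the other. The reaction as drawn is `c1ccc([N-:4][N+:2]#[CH:9])cc1.CS(=O)(=O)[C:1](C)=[CH2:7]>>CS(=O)(=O)[C@@:1]1(C)[N:4](c2ccccc2)[N:2]=[CH:9][CH2:7]1`. As drawn, from left to right, this step is a 1,3-dipolar cycloaddition of a nitrile imine to an alkene.

Take one partner, `[CH:9]#[N+:2][N-:4]c1ccccc1`. Its three-atom chain runs from C9, which carries one hydrogen, through N2 to N4, and N4 carries the phenyl ring. N2 bears the formal positive charge and N4 the formal negative charge, and C9 and N2 are joined by a triple bond as drawn. The other partner, `[CH2:7]=[C:1](C)S(C)(=O)=O`, has a carbon-carbon double bond between C7, a methylene end, and C1. C1 carries a methyl group and a methylsulfonyl group.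

In the product, `C[C@@:1]1(S(C)(=O)=O)[CH2:7][CH:9]=[N:2][N:4]1c1ccccc1`, the five atoms stand in one ring. C9 is joined to C7 and N4 to C1, so two new bonds are drawn: C9-C7 forms and N4-C1 forms. C7-C1 drops to a single bond. C9 and N2 are joined by a double bond in this drawing. N4 keeps its phenyl ring, and C1 keeps its methyl and methylsulfonyl groups and becomes a ring carbon with four different neighbours.

Two conventions hold for all that comes next. Unless something else is named, barriers are counted from the complex of the two partners and given in electronic energy, in the gas phase, at B3LYP-D3(BJ)/def2-SVP. Bond orders are Wiberg bond orders in the IAO basis and charges are IAO charges.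

The atoms to watch are the pair C9 and C7 and the pair N4 and C1, each of them joined by a new bond in the product. At 1% of the stretch of the path in which the bonds change, the electronic energy at B3LYP-D3(BJ)/def2-SVP in the gas phase is 2.8 kcal/mol above the complex of the two partners, with C9-C7 at 2.61 Å (bond order 0.08), N4-C1 at 2.79 Å (0.05).

Where does the transition state lie? The transition state lies at 21% of the stretch of the path in which the bonds change.

How high does the energy stand there? The calculation assigns that point a barrier that comes to 5.8 kcal/mol above the complex of the two partners, in electronic energy at B3LYP-D3(BJ)/def2-SVP in the gas phase. Beside it stands a barrier that comes to 8.2 kcal/mol above the complex of the two partners, in electronic energy at ωB97M-V/def2-TZVP//B3LYP-D3(BJ)/def2-SVP in the gas phase.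

How far have the bond changes come at that point? Judged by how far the bond changes have come at the transition state, 22% on average (under 40% early, over 60% late), the transition state is early; the per cent of the stretch says where it lies on the way, which is another measure.

Which of the two new bonds, C9-C7 or N4-C1, has come further there? C9-C7 is further along than N4-C1 at the transition state.

The same two pairs, C9 and C7 and then N4 and C1, come next. At 25% of the stretch of the path in which the bonds change, the electronic energy at B3LYP-D3(BJ)/def2-SVP in the gas phase is 5.6 kcal/mol above the complex of the two partners, with C9-C7 at 2.10 Å (bond order 0.39), N4-C1 at 2.61 Å (0.18). At 25% of that stretch the path is not yet at its end: the energy there lies 58.2 kcal/mol above the minimum at the product end of the path. The calculation gives the step a reaction energy that comes to -52.6 kcal/mol between the minima at the two ends of the path, in electronic energy at B3LYP-D3(BJ)/def2-SVP in the gas phase.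

Do the two new bonds change together or one after the other? Along the path C9-C7 changes before N4-C1. The path runs in one stage.

At which points of the stretch does each new bond reach the middle of its change? C9-C7 reaches half of its change at 30% of the stretch of the path in which the bonds change, and N4-C1 reaches half of its change at 60% of that stretch.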